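`C[S@:2](=[O:8])[C@:5]1(c2ccco2)CCCC[CH2:7]1`

Look first at C5. It carries the sulfur S2 of the sulfinyl group, a furan ring and two ring bonds of a saturated six-membered carbocycle. Next to it in that ring stands C7, a methylene carbon that holds the hydrogen H7. Sulfur S2 carries a methyl group and the oxygen O8. The reaction as drawn is `C[S@:2](=[O:8])[C@:5]1(c2ccco2)CCCC[CH2:7]1>>C[S:2][OH:8].c1coc([C:5]2=[CH:7]CCCC2)c1`.

The step drawn here, read from left to right, is a sulfoxide syn elimination.

Reading the two sides, the C5-S2 bond breaks, the H7-C7 bond breaks, the H7-O8 bond forms and C7-C5 rises to a double bond. The sulfur leaves with the oxygen and the hydrogen as `CSO`, and the ring remains as the alkene `C1=C(c2ccco2)CCCC1`.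

The forecaster reasoned that the substituted C5 would give up its sulfur easily. It thought the furan ring would help by conjugation as the carbon-sulfur bond lengthens. It reasoned that the new double bond should gain from conjugation with the same ring. A tight cyclic transition state and a weakly basic oxygen taking the hydrogen should still cost energy. The forecaster concluded that the barrier would end up somewhat under that of a simple secondary alkyl sulfoxide.

For the reaction energy, the forecaster reasoned that the carbon-sulfur and carbon-hydrogen bonds would be traded for a carbon-carbon pi bond and an oxygen-hydrogen bond. It reasoned that the downgrade of the sulfur-oxygen double bond to a single bond would count against the step. It concluded that the balance in electronic energy would lean uphill, with conjugation to the furan ring keeping the cost in check.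

To put numbers on the climb, unless the sentence names something else, read every energy as electronic energy at ωB97M-V/def2-TZVP on geometries from B3LYP-D3(BJ)/def2-SVP in the gas phase and every barrier as measured from the reactant at its lowest located minimum. The calculation arrives at a barrier that comes to 36.9 kcal/mol in electronic energy above the reactant at its lowest located minimum at ωB97M-V/def2-TZVP//B3LYP-D3(BJ)/def2-SVP in the gas phase. The blind forecast of 28.0 kcal/mol for the barrier in electronic energy above the reactant at its lowest located minimum at ωB97M-V/def2-TZVP//B3LYP-D3(BJ)/def2-SVP in the gas phase turned out 8.9 kcal/mol too low.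

The same saddle point can be quoted in other kinds of energy. With zero-point energy, the step has a barrier that comes to 33.1 kcal/mol in electronic energy with zero-point energy above the reactant at its lowest located minimum at ωB97M-V/def2-TZVP//B3LYP-D3(BJ)/def2-SVP in the gas phase. Enthalpy gives a barrier that comes to 33.1 kcal/mol in enthalpy above the reactant at its lowest located minimum at ωB97M-V/def2-TZVP//B3LYP-D3(BJ)/def2-SVP in the gas phase. Free energy gives a barrier that comes to 33.2 kcal/mol in free energy (harmonic, 1 atm) above the reactant at its lowest located minimum at ωB97M-V/def2-TZVP//B3LYP-D3(BJ)/def2-SVP in the gas phase.

The treatment of low modes after Grimme places each vibration's entropy between that of a harmonic oscillator and that of a free rotor, closer to the rotor the softer the vibration, while zero-point energy and enthalpy stay harmonic. This treatment yields a barrier that comes to 32.9 kcal/mol in free energy (low modes after Grimme, 1 atm) above the reactant at its lowest located minimum at ωB97M-V/def2-TZVP//B3LYP-D3(BJ)/def2-SVP in the gas phase. Changing the standard state gives a barrier that comes to 32.9 kcal/mol in free energy (low modes after Grimme, 1 M) above the reactant at its lowest located minimum at ωB97M-V/def2-TZVP//B3LYP-D3(BJ)/def2-SVP in the gas phase.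

The geometries can also be scored again by other methods: with the saddle point and the minima on both sides kept as optimised at B3LYP-D3(BJ)/def2-SVP, the barrier in electronic energy above the reactant at its lowest located minimum in the gas phase comes to 20.7 kcal/mol at B3LYP-D3(BJ)/def2-SVP, 27.9 kcal/mol at B3LYP-D3(BJ)/def2-TZVP, 30.8 kcal/mol at M06-2X/6-311+G(d,p), 28.5 kcal/mol at ωB97X-D/def2-SVP and 36.9 kcal/mol at ωB97M-V/def2-TZVP. Taking the geometry's own level as the start, going from B3LYP-D3(BJ)/def2-SVP to B3LYP-D3(BJ)/def2-TZVP//B3LYP-D3(BJ)/def2-SVP, in electronic energy in the gas phase, raises the barrier, counted from the reactant at its lowest located minimum, by 7.2 kcal/mol. Next, going from B3LYP-D3(BJ)/def2-SVP to ωB97X-D/def2-SVP//B3LYP-D3(BJ)/def2-SVP, in electronic energy in the gas phase, raises the barrier, counted from the reactant at its lowest located minimum, by 7.8 kcal/mol. Likewise, going from B3LYP-D3(BJ)/def2-SVP to M06-2X/6-311+G(d,p)//B3LYP-D3(BJ)/def2-SVP, in electronic energy in the gas phase, raises the barrier, counted from the reactant at its lowest located minimum, by 10.1 kcal/mol.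

Turning to solvent, the barrier, counted from the reactant at its lowest located minimum, moves by 0.5 kcal/mol on the way from the gas phase into the SMD (solvation model based on density) continuum model of toluene, at B3LYP-D3(BJ)/def2-SVP, in electronic energy: the two values count as about the same. With the second model of that solvent, the barrier, counted from the reactant at its lowest located minimum, rises by 1.1 kcal/mol on the way from the gas phase into a conductor-like polarizable continuum model of toluene, at B3LYP-D3(BJ)/def2-SVP, in electronic energy. For the other solvent, the barrier, counted from the reactant at its lowest located minimum, rises by 1.3 kcal/mol on the way from the gas phase into the SMD (solvation model based on density) continuum model of acetonitrile, at B3LYP-D3(BJ)/def2-SVP, in electronic energy. Its second model completes the set: the barrier, counted from the reactant at its lowest located minimum, rises by 2.0 kcal/mol on the way from the gas phase into a conductor-like polarizable continuum model of acetonitrile, at B3LYP-D3(BJ)/def2-SVP, in electronic energy.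

That leaves where the step leads. The path shows a reaction energy that comes to -8.2 kcal/mol in electronic energy between the minima at the two ends of the path at B3LYP-D3(BJ)/def2-SVP in the gas phase. It also shows a reaction energy that comes to 0.8 kcal/mol in electronic energy between the minima at the two ends of the path at ωB97M-V/def2-TZVP//B3LYP-D3(BJ)/def2-SVP in the gas phase. The step has a reaction energy that comes to 16.2 kcal/mol in electronic energy between the separate, relaxed molecules of the two sides at ωB97M-V/def2-TZVP//B3LYP-D3(BJ)/def2-SVP in the gas phase. The blind forecast of 4.0 kcal/mol for the reaction energy in electronic energy between the separate, relaxed molecules of the two sides at ωB97M-V/def2-TZVP//B3LYP-D3(BJ)/def2-SVP in the gas phase turned out 12.2 kcal/mol too low.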